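The step as drawn is `N(C(c1cccc(Cl)c1O)=O)c1cc2ccccc2[n:2]c1.[CH2:1]([Br:5])C=C>>c1c(c(O)c(cc1)Cl)C(Nc1c[n+:2]([CH2:1]C=C)c2ccccc2c1)=O.[Br-:5]`.

On the substrate, N2 is a ring nitrogen with two ring carbons as neighbours and no hydrogen. The amide nitrogen stands on a ring carbon one atom removed from N2, and the chlorine and hydroxyl groups sit on the far benzene ring, beyond the carbonyl group. On the allyl bromide, C1 is a methylene carbon that bears Br5 and the vinyl group.

Which bonds change between the two sides? N2-C1 forms and C1-Br5 breaks, and the product carries a formal positive charge on N2, beside a bromide ion. The step is a displacement of halide from an alkyl halide by a pyridine-type ring nitrogen.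

Both changing bonds meet at C1. What are their lengths at the transition state? The transition state has lengths of 1.91 Å for N2-C1 and 2.60 Å for C1-Br5 at the saddle. For comparison, the reactant has C1-Br5 at 1.96 Å at the path's start, and the product has N2-C1 of length 1.48 Å at the path's end.

What angle do the three atoms make at C1? The optimised saddle point shows N2-C1-Br5 at 167° at the transition state.

Two further quantities come in here: GFN2-xTB gave the Wiberg bond orders and the charges. How far has each bond changed at the saddle point? The structure carries a bond order of 0.42 for N2-C1 at the transition state and a bond order of 0.38 for C1-Br5.

Which partner gives charge, and which takes it? In the calculation, the substrate has given up charge at the transition state, and the allyl bromide has taken up charge at the saddle point.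

How high is the step? For the energy, energies are gas-phase free energy (low modes after Grimme, at 298 K and 1 atm), counted from the complex of both partners, unless noted. OrbMol v2 (a neural network potential) gave both energies and geometries. The calculation yields a barrier that comes to 36.2 kcal/mol. A single initial conformer lies behind the barrier. The potential was trained to match ωB97M-V in def2-TZVPD.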